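At the reactant end of the path, before any bond has started to change, two separate molecules are present, a carbene and an alkyne, and the labelled equation of the step is `[Cl:5][C:9][Cl:8].CC(C)(C)C[C:7]#[CH:3]>>CC(C)(C)C[C:7]1=[CH:3][C@@:9]1([Cl:5])[Cl:8]`. The carbene is dichlorocarbene: its central atom, C9, is bonded to Cl5 and Cl8 and to nothing else. The alkyne is a terminal one. Its triple bond joins C3, which carries a single hydrogen atom, to C7, which carries a methylene group, and that methylene group is attached in turn to a tert-butyl group. As drawn, from left to right, this step is an addition of a singlet carbene to an alkyne (a cyclopropene forms).

Reading the two sides of the equation against each other gives the bonds in play. C9 has two neighbours on the left and four on the right. Its two new neighbours are C3 and C7, the two carbon atoms of the triple bond. C9-C3 forms, and C9-C7 forms. These are the two new bonds of the step, and as drawn no bond breaks: every atom of both molecules is still present in the product, which holds eight carbon atoms, twelve hydrogen atoms and two chlorine atoms. C3-C7 is drawn as a triple bond on the left and as a double bond on the right, between the same two atoms.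

The product holds a three-membered ring. Its members are C9, C3 and C7, and the double bond lies inside the ring, between C3 and C7. The substituents at these atoms stay where they were. C9 carries Cl5 and Cl8 on both sides of the equation, and in the product these two chlorine atoms stand on one ring carbon. C3 keeps its hydrogen atom. C7 keeps its methylene group, with the tert-butyl group one atom further out. The two ends of the alkyne thus differ as drawn: C3 bears hydrogen and C7 bears a carbon chain, and C9 attaches to both of them in this one step. The path adds to this drawing the position of its saddle point between the two ends, measured on C9-C3 and C9-C7.

Energies are electronic, at B3LYP-D3(BJ)/def2-SVP in the gas phase, counted from the complex of the two partners; how far a bond has come means the share made of its change in Wiberg bond order between the path's two ends. 4.0 kcal/mol is the barrier, -68.5 kcal/mol the reaction energy. The saddle point in numbers: C9-C3 2.50 Å (bond order 0.30) and C9-C7 2.11 Å (bond order 0.31). At the saddle point the two forming bonds have come 28% of their way on the mean; its class, 45 steps computed alike, has a median of 26%, with eight of ten from 18% to 31%: this step lies inside that span. These steps split at their median reaction energy, -66.8 kcal/mol: the more downhill half has its saddle points at a median of 26%, the other half at 24%: 2 points apart, the more downhill half the further along, but step by step the tie runs the other way (a correlation of +0.56 between reaction energy and progress): in this class the two halves do not part clearly; this step is of the more downhill half. Three classes computed alike, in the order of their median reaction energies, each with that median and with the median of how far the bonds have come at its saddle points: this step's own class, 45 steps: -66.8 kcal/mol, 26%; 174 steps of the kind a 6 pi electrocyclic ring closure: -22.7 kcal/mol, 40%; 143 steps of the kind a [2+2] cycloreversion of a beta-lactone to a ketene and a carbonyl compound: +25.4 kcal/mol, 62%. A next step of this step's class has 8 points to allow for around the class's median: eight of ten or more of its steps keep within that.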